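`[Cl:1][C:4][Cl:6].FC(F)C[C:5]#[CH:2]>>FC(F)C[C:5]1=[CH:2][C:4]1([Cl:1])[Cl:6]`

`[Cl:1][C:4][Cl:6].CC(C)OC[C:5]#[CH:2]>>CC(C)OC[C:5]1=[CH:2][C:4]1([Cl:1])[Cl:6]`

The pair shown is made of two reactions of a single class: from left to right as drawn, an addition of a singlet carbene to an alkyne (a cyclopropene forms) each time.

One group is all that separates the two alkynes: the difluoromethyl member carries a difluoromethyl group where the isopropoxy member carries an isopropoxy group. The left-hand side of each reaction holds two molecules. One is the carbene, whose carbon C4 bears the two chlorines Cl1 and Cl6. The other is a terminal alkyne with its triple bond between C2 and C5, where C2 is the end carbon and C5 bears a methylene carbon. The right-hand side of each reaction holds one molecule, built around a three-membered ring. That ring is made of C2, C4 and C5. Two bonds are new on the right-hand side, C4-C2 and C4-C5. No bond is gone outright, but C2-C5, triple on the left, is drawn double in the ring. The changed group hangs on the methylene carbon on both sides, two bonds from C5. It therefore stands on no atom whose bonds change, and the methylene carbon between it and C5 keeps it off the ring. The difluoromethyl group is attached through its carbon, the isopropoxy group through its oxygen.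

The level B3LYP-D3(BJ)/def2-SVP and the gas phase are common to the four reaction energies; structures are not part of the comparison: reactants and products are those of B3LYP-D3(BJ)/def2-SVP, and so are the harmonic frequencies; which member has the lower, that is the more negative, reaction energy is said only for differences above 1.0 kcal/mol; both reaction energies are defined alike: the difference between the separate, relaxed molecules of the two sides, with the left-hand side subtracted; each free energy is that of ideal gases at 1 atm and 298.15 K; where two molecules become one, the free motion of two is traded for vibration in one, and the entropy so lost puts the reaction energy in free energy above the electronic one.

In electronic energy the reaction energy of the difluoromethyl member is -71.7 kcal/mol and that of the isopropoxy member -74.1 kcal/mol; the two differ by 2.4 kcal/mol, with the isopropoxy member the lower.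

The reaction energies in free energy are -56.3 kcal/mol (the difluoromethyl member) and -58.1 kcal/mol (the isopropoxy member); the two differ by 1.8 kcal/mol, with the isopropoxy member the lower.

Subtracting the difluoromethyl member's reaction energy from the isopropoxy member's gives the energy of a formal exchange: the isopropoxy member's reaction forwards, the difluoromethyl member's backwards.

The difluoromethyl member's reaction energy shifts by +15.4 kcal/mol between electronic energy and free energy; the isopropoxy member's shifts by +16.0 kcal/mol; the difference reads -2.4 kcal/mol in electronic energy and -1.8 kcal/mol in free energy and so changes by 0.6 kcal/mol.

For 177 pairs from 135 reactions of the class, a pair's difference changes by a median of 0.5 kcal/mol, against 15.8 kcal/mol for a reaction energy alone, both as sizes; in eight pairs out of ten the change is 1.0 kcal/mol or less; for the 79 pairs that can be ranked in electronic energy, the ranking in free energy is the same in 53, reversed in none and too close to call in 26; that count includes this pair.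

For a pair of the class that was not counted, take the difference in free energy to be its value in electronic energy: within 1.0 kcal/mol of that value eight times out of ten; of the 79 ranked pairs the ranking survives in 53; for a single reaction energy the median shift is 15.8 kcal/mol, two times the difference's 0.5 kcal/mol or more; what is measured is the change of the kind of energy, not the error of the harmonic treatment.

For this pair the rule is off by 0.6 kcal/mol, a miss within the 1.0 kcal/mol that covers eight pairs in ten; and the isopropoxy member keeps the lower reaction energy from electronic energy to free energy.

How often such an estimate holds was counted on some computed cases of the class; for further cases it may hold less often.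

B3LYP-D3(BJ)/def2-SVP puts the electronic reaction energies too low: on the same geometries ωB97M-V/def2-TZVP gives -66.3 kcal/mol for the difluoromethyl member and -67.7 kcal/mol for the isopropoxy member. In free energy, by the same corrections as above, they become -50.9 kcal/mol for the difluoromethyl member and -51.7 kcal/mol for the isopropoxy member, so there the two reaction energies are too close to rank.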